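For the step `C[N:3]1[C:1](=[O:4])[C:5](=O)[C:6](Cl)=[C:9]1c1ccc(Cl)cc1>>C/[N:3]=[C:9](\c1ccc(Cl)cc1)[C:6](Cl)=[C:5]=O.[C-:1]#[O+:4]`, how far along its path does the saddle point lie, and where does that place stand among the steps of its class?

N3-C1 and C1-C5 are the two bonds that have to break, and no bond forms between atoms that start out unbonded. Both breaking bonds end at C1, so C1 departs from the ring with O4 still attached. The reactant is `C[N:3]1[C:1](=[O:4])[C:5](=O)[C:6](Cl)=[C:9]1c1ccc(Cl)cc1`, a five-membered ring made up of N3, C1, C5, C6 and C9. The products are the open chain `C/N=C(/C(Cl)=C=O)c1ccc(Cl)cc1` and carbon monoxide, `[C-:1]#[O+:4]`, which consists of C1 and O4.

As drawn, from left to right, this step is a loss of carbon monoxide from a pyrrole-2,3-dione to an imidoylketene.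

Now the atoms one by one. In the ring, C1 is a carbonyl carbon bearing O4, and it stands between N3 and C5. C5 is a carbonyl carbon as well, so the two carbonyl groups sit side by side, and the oxygen atom on C5 stays there throughout the step. N3 is bonded to C1 and C9 and carries a methyl group. C6 carries a chlorine atom, and C9 carries a phenyl ring with a chlorine atom para to its bond to C9. C6 and C9 are joined by the double bond of the ring.

The remaining bonds are rearranged in the same step. N3 keeps its methyl group and its link to C9, and N3-C9 rises to a double bond, the imine unit of the product. C6-C9 drops to a single bond. C5-C6 rises to a double bond, and C5 ends up with double bonds to C6 and to its oxygen atom, the ketene end of the chain. C1-O4 is drawn double in the ring and triple in carbon monoxide. The chlorine atom remains on C6, the chlorinated phenyl ring on C9 and the methyl group on N3, and the open chain carries all three.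

Counted from the minimum at the reactant end of the path, the energies are electronic, at B3LYP-D3(BJ)/def2-SVP in the gas phase; how far a bond has come is measured by the share made of its change in Wiberg bond order from end to end of the path. 50.6 kcal/mol is the barrier, +42.9 kcal/mol the reaction energy. The saddle point in numbers: N3-C1 2.16 Å (bond order 0.27) and C1-C5 2.31 Å (bond order 0.21). At the saddle point the two breaking bonds have come 77% of their way on the mean; its class, 227 steps computed alike, has a median of 74%, with eight of ten from 71% to 77%: this step lies at the upper edge of that span, within a point of its end. These steps split at their median reaction energy, +38.0 kcal/mol: the less uphill half has its saddle points at a median of 73%, the other half at 76%: in this class the bonds have come less far at the saddle points of the less uphill steps; this step is of the more uphill half. Three classes, computed alike and ordered by their median reaction energies, each with that median and, behind it, the median of how far the bonds have come at its saddle points: a [2+2] cycloaddition of a ketene with an alkyne to a cyclobutenone, 54 steps: -40.7 kcal/mol, 36%; a transfer of two hydrogens from an amine borane to an imine, 82 steps: -20.6 kcal/mol, 38%; this step's class, 227 steps: +38.0 kcal/mol, 74%. On a next step of this step's class allow for 3 points to either side of the class's median: eight of ten or more of its steps lie within that; less far the less uphill that next step is. With the geometries unchanged, a better level, ωB97M-V/def2-TZVP, gives this step a reaction energy of +34.0 kcal/mol. At ωB97M-V/def2-TZVP the median reaction energy for this step's class would be about +29 kcal/mol in place of +38.0 kcal/mol.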